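`N[NH:2][NH:1][CH2:9][CH:7]=O`

The bonds to be made and broken are those among N2, N1, C9 and C7 in `N[NH:2][NH:1][CH2:9][CH:7]=O>>[NH:1]=[CH2:9].N[NH:2][CH:7]=O`. The steps classed with this one are steps that start from one molecule, taken from a public data set and computed anew; they share one pattern of bonds with it: a carbon-nitrogen bond forms, a carbon-carbon bond breaks, a nitrogen-nitrogen bond breaks and a carbon-nitrogen single bond becomes a double bond. The class takes in which changing bonds share an atom and leaves out all else in a structure; in size the members go up to 9 non-hydrogen atoms.

N2-C7 is the one new bond, while C9-C7 and N2-N1 are the two that break. C9-N1 rises to a double bond. The reactant `N[NH:2][NH:1][CH2:9][CH:7]=O` is an unbranched chain of six non-hydrogen atoms: three nitrogens in a row, then a methylene carbon, then an aldehyde group. N2 is the middle nitrogen of the three and bears one hydrogen and the terminal amino group. N1 bears one hydrogen and is joined to C9, the methylene carbon with its two hydrogens. C7 is the aldehyde carbon, with one hydrogen and a double bond to oxygen. The drawing has no formal charge on any atom. At the saddle point, the reacting atoms N2, N1, C9 and C7 form a ring of four atoms. Two molecules result. In `[CH2:9]=[NH:1]`, N1 and C9 share the double bond, with one hydrogen on N1 and two on C9. In `N[NH:2][CH:7]=O`, N2 bears the amino group and one hydrogen and is bonded to C7, which bears one hydrogen and the oxygen.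

In this class one molecule passes through the saddle point; level, geometries and harmonic frequencies: B3LYP-D3(BJ)/def2-SVP, gas phase; both barriers count from the minimum at the reactant end of the path. At absolute zero the vibrations still hold energy, the zero-point energy; its change up to the saddle point corrects the electronic barrier. The electronic barrier of this step, 53.1 kcal/mol, becomes 51.2 kcal/mol with zero-point energy: the correction amounts to -1.9 kcal/mol. Among 55 steps of this class the correction runs from -3.9 kcal/mol to -1.9 kcal/mol in four cases of five, with -3.0 kcal/mol as its median; the step told here lies at the upper end of that range. With only the electronic barrier of a further step in hand: take off 3.0 kcal/mol, keep 1.1 kcal/mol as margin; at least four of five counted steps lay inside. On this step the rule predicts 50.1 kcal/mol, the calculation finds 51.2 kcal/mol, 1.1 kcal/mol away, inside the margin.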